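On seeing the structures, the forecaster thought of a ring falling apart into two pieces in a single motion. The starting material is `C[C:4]1(C)[C:6](=O)N[O:5][C:9]1=O`, a five-membered ring that carries two methyl groups on C4. C4 sits between two carbonyl carbons, C9 and C6. C9 is tied to the ring oxygen O5, which in turn is bonded to the nitrogen, and the nitrogen is bonded to C6. The products are `C[C:4](C)=[C:9]=O` and the three-membered ring `O=[C:6]1N[O:5]1`. To get there, C4-C6 breaks, C9-O5 breaks, and C6-O5 forms as a new bond, so O5 leaves one carbonyl carbon and ends up on the other.

The forecaster reasoned that the small ring among the products would be costly to build. It reasoned that cutting two sigma bonds in the same motion would add to the price, and it expected the methyl groups on C4 to give only slight help. From that cost the forecaster concluded that the barrier should be very high. The forecaster argued that a step so costly in energy should have a late transition state, one that would look like the products. The breaking carbon-carbon bond was therefore expected to be stretched well beyond an ordinary single bond at that point. The new carbon-oxygen bond was expected to be already on its way toward its product length.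

Now to what the calculation gives, starting with the geometry. The reacting atoms C4, C9, O5 and C6 form a ring of four atoms at the transition state. For the new bond, the optimised saddle point has C6-O5 measuring 1.49 Å at the transition state, and the same bond ends as C6-O5 measuring 1.31 Å at the product end of the path. The blind forecast of 1.85 Å for C6-O5 at the transition state is 0.36 Å longer than the calculated value.

The carbon-carbon bond comes next. It starts as C4-C6 measuring 1.53 Å at the reactant end of the path, and the saddle point shows C4-C6 measuring 1.64 Å at the transition state. On this distance, the forecast of 2.25 Å for C4-C6 is 0.61 Å longer than the calculated value.

The third bond is the link between O5 and its old carbonyl carbon. The path begins with C9-O5 measuring 1.38 Å at the reactant end of the path and reaches C9-O5 measuring 2.37 Å at the transition state.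

Lengths alone do not tell how much bonding is left, and bond orders speak to that. A word on definitions: bond orders are Wiberg bond orders in the IAO basis and charges are IAO charges, at B3LYP-D3(BJ)/def2-SVP. By that count, C9-O5 has made 91% of its change in bond order at the transition state, and C6-O5 has made 66% of its change in bond order. For the carbon-carbon bond, C4-C6 has made 23% of its change in bond order. In sequence, along the path C9-O5 changes before C4-C6, and along the path C4-C6 lags behind C6-O5. Over all three, the three forming and breaking bonds have made 60% of their change in bond order on average at the transition state. As to where the saddle point lies on the path, the blind forecast that the transition state would be late does not hold: the saddle point is central.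

That leaves the energy. The convention comes once: barriers are counted from the minimum at the reactant end of the path; unless something else is named they are given in electronic energy, in the gas phase, at ωB97M-V/def2-TZVP//B3LYP-D3(BJ)/def2-SVP. The fragmentation comes with a reaction energy of 64.0 kcal/mol in electronic energy between the minima at the two ends of the path at ωB97M-V/def2-TZVP//B3LYP-D3(BJ)/def2-SVP in the gas phase. To reach the saddle point the molecule faces a barrier in electronic energy above the minimum at the reactant end of the path at ωB97M-V/def2-TZVP//B3LYP-D3(BJ)/def2-SVP in the gas phase that comes to 79.7 kcal/mol. Against that figure, the blind forecast of 68.0 kcal/mol for the barrier in electronic energy above the minimum at the reactant end of the path at ωB97M-V/def2-TZVP//B3LYP-D3(BJ)/def2-SVP in the gas phase lies 11.7 kcal/mol under the calculated value.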